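Notes on `COC(=O)[C:5](S(C)(=O)=O)=[N+:9]=[N-:8].FC(F)(F)[C:6]#[CH:7]>>COC(=O)[C@@:5]1(S(C)(=O)=O)[N:9]=[N:8][CH:7]=[C:6]1C(F)(F)F`.

The forecaster's first thought on seeing these structures was that the ester group and the methanesulfonyl group on C5 should both withdraw strongly from the diazo carbon and leave a weak nucleophile.

As drawn, from left to right, this step is a 1,3-dipolar cycloaddition of a diazo compound to an alkyne.

Partner A is `COC(=O)[C:5](=[N+:9]=[N-:8])S(C)(=O)=O`, which bears C5, N8 and N9, and partner B is `[CH:7]#[C:6]C(F)(F)F`, which bears C6 and C7.

The drawing itself, so I keep the atoms straight. C5 carries the ester group and the methanesulfonyl group and is joined to N9, the inner nitrogen of the diazo group, with its formal plus charge. N8 is the terminal nitrogen, with its formal minus charge. C6 carries the trifluoromethyl group, and C7 is the terminal alkyne carbon with its hydrogen. Two bonds form, C5-C6 and N8-C7, so a five-membered ring closes through C5, N9, N8, C7 and C6. In the product, C5 has four neighbours and no hydrogen. The ring is drawn with a double bond between N9 and N8 and another between C7 and C6.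

Back to the forecast. The forecaster reasoned that the trifluoromethyl group would make partner B electron-poor as well. It reasoned that two electron-poor partners would give a small orbital interaction in either direction. The forecaster judged that this poor match would set the barrier, along with the cost of ordering the two partners in the complex. For the forming bonds, the forecaster argued that the diazo carbon should have the larger coefficient and the longer reach. The terminal nitrogen was expected to lag. The forecaster therefore expected C5-C6 to be distinctly shorter than N8-C7 at the transition state. From the barrier and the ring closure, the forecaster concluded that the transition state would be central.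

Now the calculation. Unless the sentence names something else, read every energy as free energy (harmonic, 1 atm) at ωB97M-V/def2-TZVP on geometries from B3LYP-D3(BJ)/def2-SVP in the gas phase and every barrier as measured from the complex of the two partners. Along the computed route, the path has a single stage.

The orbital levels are a good place to begin. Partner A has the HOMO of partner A at -7.5 eV at B3LYP-D3(BJ)/def2-SVP and the LUMO of partner A at -2.7 eV at B3LYP-D3(BJ)/def2-SVP. Partner B has the HOMO of partner B at -8.9 eV at B3LYP-D3(BJ)/def2-SVP and the LUMO of partner B at -0.3 eV at B3LYP-D3(BJ)/def2-SVP. Pairing them across the two partners, the gap from the HOMO of partner A to the LUMO of partner B at B3LYP-D3(BJ)/def2-SVP, 7.1 eV, is larger than the gap from the HOMO of partner B to the LUMO of partner A at B3LYP-D3(BJ)/def2-SVP, 6.2 eV.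

What does it cost to distort the two partners for the saddle point? The electronic distortion energy of partner A at B3LYP-D3(BJ)/def2-SVP in the gas phase, 21.4 kcal/mol, is larger than that of partner B, 13.3 kcal/mol. Against that stands an electronic interaction energy of -21.3 kcal/mol between the two distorted partners at the transition state at B3LYP-D3(BJ)/def2-SVP in the gas phase.

How high is the climb? Here comes the free-energy barrier from the complex, level by level. Keeping the structures of the saddle point and of the minima on both sides as B3LYP-D3(BJ)/def2-SVP gave them, the barrier in free energy (harmonic, 1 atm) above the complex of the two partners in the gas phase is 25.7 kcal/mol at B3LYP-D3(BJ)/def2-SVP, 29.2 kcal/mol at M06-2X/6-311+G(d,p), 31.3 kcal/mol at M06-2X/def2-TZVP, 29.6 kcal/mol at ωB97X-D/6-311+G(d,p) and 29.4 kcal/mol at ωB97M-V/def2-TZVP. The blind forecast of 30.0 kcal/mol for the barrier in free energy (harmonic, 1 atm) above the complex of the two partners at ωB97M-V/def2-TZVP//B3LYP-D3(BJ)/def2-SVP in the gas phase proved 0.6 kcal/mol too high, which counts as a hit.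

The whole step comes to a -31.7 kcal/mol reaction energy between the minima at the two ends of the path, in free energy (harmonic, 1 atm) at ωB97M-V/def2-TZVP//B3LYP-D3(BJ)/def2-SVP in the gas phase.

On to the geometry of the saddle point, starting with the carbon-carbon contact. The optimised structure has C5-C6 at 2.28 Å at the transition state. The forecast of 2.25 Å for C5-C6 proved 0.03 Å too short, which counts as a hit.

Now the nitrogen-carbon contact. Here the structure shows N8-C7 at 2.15 Å. The forecast of 2.50 Å for N8-C7 proved 0.35 Å too long. The forecast that C5-C6 would be distinctly shorter than N8-C7 does not hold: N8-C7 is the shorter contact.

For scale, the ring has C5-C6 at 1.48 Å at the product end of the path and N8-C7 at 1.42 Å.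

How far have the bonds come? Bond orders are Wiberg bond orders in the IAO basis and charges are IAO charges, at B3LYP-D3(BJ)/def2-SVP. The bond order of C5-C6 at the transition state, 0.30, and that of N8-C7, 0.33, are about the same. In the multiple bonds of the reactants, the transition state has a bond order of 2.50 for C6-C7 at the transition state and a bond order of 2.29 for N9-N8. Partner A has given up 0.11 e of charge at the transition state, and partner B has taken up 0.11 e of charge at the transition state. At the transition state, N8-C7 and C5-C6 are about equally far along. The two forming bonds have made 29% of their change in bond order on average at the transition state. The blind forecast that the transition state would be central does not hold: this is an early transition state.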